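Let us put up what the forecaster could see: the drawn structures and the bonds that change, and no number of the calculation. Here is the step: `s1cccc1-c1c2ccccc2nc(c1[C@H]([C:4]([O-:6])=O)OC(C)(C)C)C.C[CH2:3][Br:2]>>c1ccc(s1)-c1c([C@@H](OC(C)(C)C)[C:4](=O)[O:6][CH2:3]C)c(C)nc2ccccc12.[Br-:2]`. In kind, the step is a displacement of halide from an alkyl halide by a carboxylate. On the left we have the carboxylate of the substrate beside the bromoethane, and the alpha carbon of the substrate bears a tert-butoxy group and a quinoline ring. O6-C3 forms and C3-Br2 breaks, so an ethyl ester and bromide stand on the right.

The forecaster pictured a backside attack of O6 on C3. The forecaster reasoned that the carboxylate would be a fairly strong nucleophile. It should be less reactive than an anion with its charge on one oxygen, because its charge would have to be gathered from two oxygens onto O6. The forecaster assumed that the groups on the alpha carbon would lie away from the attacking lone pair and add only a small cost. The ring and the ether oxygen should slow the attack slightly. The methyl group on C3 should hinder the backside approach. The forecaster thought that ordering the associated partners into the transition state would cost little extra free energy. The forecaster inferred one figure for the barrier from these terms.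

For the geometry, the forecaster expected an exothermic step, and it reasoned that the transition state should therefore lean somewhat early. The forecaster expected C3-Br2 to be stretched from its normal length and O6-C3 to stay long compared with the bond in the ester, and it inferred a figure for each.

We turn now to the calculation. The energies and structures were obtained with the neural network potential OrbMol v2. As we do so, barriers start from the two partners' complex, as gas-phase free energy (1 atm, 298 K, Grimme's treatment of low modes), unless said otherwise. How high is the step? The calculation arrives at a 17.0 kcal/mol barrier. The blind guess of 18.0 kcal/mol for the barrier lies 1.0 kcal/mol over the calculated value. A single starting conformer underlies the barrier.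

Next we look at the bonds themselves. GFN2-xTB provided charges and Wiberg bond orders. On the board go an O6-C3 bond order of 0.29 at the transition state and a C3-Br2 bond order of 0.53. The carboxylate group shows a C4-O6 bond order of 1.44.

Now the distances, one bond at a time. The bromoethane shows C3-Br2 of length 1.98 Å at the path's start, and next to that picture we draw a C3-Br2 distance of 2.47 Å at the saddle point. The guess of 2.40 Å for C3-Br2 is 0.07 Å shorter than the calculated value. On the forming side, the ester shows O6-C3 at 1.47 Å in the path's last minimum, and we write an O6-C3 distance of 2.07 Å at the transition state beside it. The guess of 2.00 Å for O6-C3 is 0.07 Å shorter than the calculated value. The potential approximates ωB97M-V in def2-TZVPD.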